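`CN1[CH2:4][C:6](c2ccccc2)=[C:5](C)[CH2:1]1`

The reacting carbons C1 and C4 are both ring methylene groups, and both are joined to the same ring nitrogen, which carries a methyl group. C1 is next to C5, which bears a methyl group. C4 is next to C6, which bears a phenyl group, and C5 and C6 share the ring double bond. The reaction as drawn is `CN1[CH2:4][C:6](c2ccccc2)=[C:5](C)[CH2:1]1>>Cn1[cH:4][c:6](-c2ccccc2)[c:5](C)[cH:1]1.[H][H]`. As drawn, from left to right, this step is a loss of dihydrogen from a five-membered ring (a 1,4-elimination across the ring). C1-H1 and H4-C4 break and H4-H1 forms, leaving one hydrogen on each of C1 and C4 in an aromatic five-membered ring.

The forecaster pictured a cyclic transition state with both hydrogens partly detached from carbon and partly bonded to each other across the ring. It reasoned that this step would be difficult, because the hydrogen-hydrogen bond would be far from formed while the carbon-hydrogen bonds were stretched. The forecaster thought the nitrogen lone pair and the phenyl group would bring the barrier down somewhat. For the energy of the whole step, the forecaster reasoned that two strong carbon-hydrogen bonds would be traded for one hydrogen-hydrogen bond and the aromatic ring of the product. It expected the gain from a five-membered ring to be too small to make the electronic energy clearly favourable, leaving the products above the reactant.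

In what follows, barriers are counted from the reactant at its lowest located minimum; unless something else is named they are given in electronic energy, in the gas phase, at ωB97M-V/def2-TZVP//B3LYP-D3(BJ)/def2-SVP. The saddle point stands at a barrier of 48.6 kcal/mol in electronic energy above the reactant at its lowest located minimum at ωB97M-V/def2-TZVP//B3LYP-D3(BJ)/def2-SVP in the gas phase. As to the height of that saddle point, the blind forecast of 44.0 kcal/mol for the barrier in electronic energy above the reactant at its lowest located minimum at ωB97M-V/def2-TZVP//B3LYP-D3(BJ)/def2-SVP in the gas phase was 4.6 kcal/mol too low.

With zero-point energy included, the calculation places it at a barrier of 44.0 kcal/mol in electronic energy with zero-point energy above the reactant at its lowest located minimum at ωB97M-V/def2-TZVP//B3LYP-D3(BJ)/def2-SVP in the gas phase. The enthalpy count comes to a barrier of 43.6 kcal/mol in enthalpy above the reactant at its lowest located minimum at ωB97M-V/def2-TZVP//B3LYP-D3(BJ)/def2-SVP in the gas phase. The harmonic free energy comes out as a barrier of 44.5 kcal/mol in free energy (harmonic, 1 atm) above the reactant at its lowest located minimum at ωB97M-V/def2-TZVP//B3LYP-D3(BJ)/def2-SVP in the gas phase. Going from electronic energy to free energy (harmonic, 1 atm) at B3LYP-D3(BJ)/def2-SVP in the gas phase lowers the barrier, counted from the reactant at its lowest located minimum, by 4.1 kcal/mol.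

The treatment of low modes after Grimme gives each vibration an entropy between that of a harmonic oscillator and that of a free rotor, closer to the rotor the softer the vibration, while zero-point energy and enthalpy stay harmonic. With that treatment the calculation has a barrier of 44.4 kcal/mol in free energy (low modes after Grimme, 1 atm) above the reactant at its lowest located minimum at ωB97M-V/def2-TZVP//B3LYP-D3(BJ)/def2-SVP in the gas phase. The other standard state gives a barrier of 44.5 kcal/mol in free energy (harmonic, 1 M) above the reactant at its lowest located minimum at ωB97M-V/def2-TZVP//B3LYP-D3(BJ)/def2-SVP in the gas phase. Its counterpart with the Grimme treatment is a barrier of 44.4 kcal/mol in free energy (low modes after Grimme, 1 M) above the reactant at its lowest located minimum at ωB97M-V/def2-TZVP//B3LYP-D3(BJ)/def2-SVP in the gas phase.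

The count can also start at the other zero, the minimum at the reactant end of the path. From there the climb comes out as a barrier of 48.3 kcal/mol in electronic energy above the minimum at the reactant end of the path at ωB97M-V/def2-TZVP//B3LYP-D3(BJ)/def2-SVP in the gas phase.

Where the step leads is the last question. The path closes with a reaction energy in electronic energy between the minima at the two ends of the path at ωB97M-V/def2-TZVP//B3LYP-D3(BJ)/def2-SVP in the gas phase that comes to 6.3 kcal/mol. Beside it stands a reaction energy in electronic energy between the minima at the two ends of the path at B3LYP-D3(BJ)/def2-SVP in the gas phase that comes to 4.3 kcal/mol. The calculation also has a reaction energy in electronic energy between the separate, relaxed molecules of the two sides at ωB97M-V/def2-TZVP//B3LYP-D3(BJ)/def2-SVP in the gas phase that comes to 8.2 kcal/mol. The blind forecast of 3.0 kcal/mol for the reaction energy in electronic energy between the separate, relaxed molecules of the two sides at ωB97M-V/def2-TZVP//B3LYP-D3(BJ)/def2-SVP in the gas phase was 5.2 kcal/mol too low.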